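The bonds to be made and broken stand in this drawing: `COC(=O)C[c:5]1[n:1][n:7](C)[c:2](=O)[o:6]1>>COC(=O)C[C:5]#[N+:1][N-:7]C.O=[C:2]=[O:6]`. The step drawn here, read from left to right, is a loss of carbon dioxide from a 1,3,4-oxadiazol-2(3H)-one to a nitrile imine. C5-O6 and N7-C2 break, and no pair of atoms that is apart on the left is joined on the right. The left side is one molecule, a five-membered ring with the atoms C5, N1, N7, C2 and O6 in that sequence. C2 is the ring's carbonyl carbon, set between N7 and O6, with a doubly bonded oxygen outside the ring. N7 carries a methyl group. C5 carries a methylene group, and that methylene is joined to a methyl ester group. The right side is two molecules. One is carbon dioxide, made up of C2, O6 and the oxygen of the ring's carbonyl group; C2-O6 rises to a double bond. The other is the open-chain nitrile imine. In it, C5-N1 is drawn as a triple bond, N1 has a formal positive charge and N7 a formal negative charge. C5 has two neighbours, N1 and the methylene carbon. N7 has two neighbours, N1 and the methyl carbon. A reaction energy is the difference between the separate, relaxed molecules of the two sides; only the level of the energy changes: the geometries are those of B3LYP-D3(BJ)/def2-SVP; the comparison is of electronic energies in the gas phase. From B3LYP-D3(BJ)/def2-SVP to B3LYP-D3(BJ)/def2-TZVP this step's reaction energy goes from 48.6 kcal/mol to 41.4 kcal/mol; that is a shift of -7.2 kcal/mol. Within the class, over 111 counted steps, the shift has a median of -7.5 kcal/mol, eight of ten from -7.9 kcal/mol to -6.9 kcal/mol; this step, one of those counted, lies inside that span. For a further step in this class, the class's rule gives its reaction energy at B3LYP-D3(BJ)/def2-TZVP as the one at B3LYP-D3(BJ)/def2-SVP less 7.5 kcal/mol, allowing 0.6 kcal/mol, that span's farthest reach from its median; the margin is on the shift between the two levels alone, not on how accurate either level is. Worked on this step, 48.6 kcal/mol less 7.5 kcal/mol makes 41.1 kcal/mol, where B3LYP-D3(BJ)/def2-TZVP gives 41.4 kcal/mol, 0.3 kcal/mol away, inside the margin.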